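`FC(F)(F)c1cccc([CH2:8][OH:6])c1.C1CC1[CH:3]=[O:2]`

Question: how high is the barrier of the step below, and how far does that number differ from level to level on one set of optimised structures?

On the alcohol side, the carbon C8 carries the oxygen O6, which bears the hydrogen H6, and it also carries the hydrogen H8. C8 is attached to a benzene ring, and a trifluoromethyl group stands meta to it on that ring. On the other side, the carbonyl carbon C3 is double-bonded to the oxygen O2 and has a cyclopropane ring as its neighbour. With labels on the reacting atoms, the step reads `FC(F)(F)c1cccc([CH2:8][OH:6])c1.C1CC1[CH:3]=[O:2]>>FC(F)(F)c1cccc([CH:8]=[O:6])c1.C1CC1[CH2:3][OH:2]`.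

As drawn, from left to right, this step is an uncatalysed transfer of two hydrogens from an alcohol to a carbonyl group.

The drawing says which bonds must change. Two bonds form, H8-C3 and H6-O2, and two break, H8-C8 and O6-H6. C8-O6 rises to a double bond, and C3-O2 drops to a single bond.

The saddle point and the minima on both sides were optimised at B3LYP-D3(BJ)/def2-SVP, and every other level here is a single point on those structures. Two questions are open. How high is the barrier at the level of the optimisation? How large is the shift at each of the other levels?

Throughout, energies are given in electronic energy at B3LYP-D3(BJ)/def2-SVP in the gas phase and a barrier is counted from the separated molecules, unless something else is named.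

The starting figure for this step is a barrier that comes to 18.6 kcal/mol above the separated molecules, in electronic energy at B3LYP-D3(BJ)/def2-SVP in the gas phase. Between its two sides the calculation finds a 0.1 kcal/mol reaction energy between the separate, relaxed molecules of the two sides, in electronic energy at B3LYP-D3(BJ)/def2-SVP in the gas phase.

The next single point is at B3LYP/def2-SVP, which carries the same basis set. Here the step has a barrier that comes to 26.1 kcal/mol above the separated molecules, in electronic energy at B3LYP/def2-SVP//B3LYP-D3(BJ)/def2-SVP in the gas phase. Its two sides are separated by a -0.1 kcal/mol reaction energy between the separate, relaxed molecules of the two sides, in electronic energy at B3LYP/def2-SVP//B3LYP-D3(BJ)/def2-SVP in the gas phase. What is the contribution of the dispersion term to the barrier? At B3LYP-D3(BJ)/def2-SVP, in electronic energy, the D3(BJ) dispersion term lowers the barrier, counted from the separated molecules, by 7.5 kcal/mol.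

What happens to the number when the basis set alone is changed? The single point at B3LYP-D3(BJ)/def2-TZVP yields a barrier that comes to 23.4 kcal/mol above the separated molecules, in electronic energy at B3LYP-D3(BJ)/def2-TZVP//B3LYP-D3(BJ)/def2-SVP in the gas phase. For the two sides it yields a -0.3 kcal/mol reaction energy between the separate, relaxed molecules of the two sides, in electronic energy at B3LYP-D3(BJ)/def2-TZVP//B3LYP-D3(BJ)/def2-SVP in the gas phase. In electronic energy in the gas phase, the change from B3LYP-D3(BJ)/def2-SVP to B3LYP-D3(BJ)/def2-TZVP//B3LYP-D3(BJ)/def2-SVP raises the barrier, counted from the separated molecules, by 4.8 kcal/mol.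

The next level has that same basis set and another name in front of it, PBE0-D3(BJ)/def2-TZVP. The step there has a barrier that comes to 20.3 kcal/mol above the separated molecules, in electronic energy at PBE0-D3(BJ)/def2-TZVP//B3LYP-D3(BJ)/def2-SVP in the gas phase. Its two sides are separated by a -0.1 kcal/mol reaction energy between the separate, relaxed molecules of the two sides, in electronic energy at PBE0-D3(BJ)/def2-TZVP//B3LYP-D3(BJ)/def2-SVP in the gas phase. In electronic energy in the gas phase, the change from B3LYP-D3(BJ)/def2-SVP to PBE0-D3(BJ)/def2-TZVP//B3LYP-D3(BJ)/def2-SVP raises the barrier, counted from the separated molecules, by 1.7 kcal/mol.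

One level remains, and it differs in both name and basis set. On the same structures it yields a barrier that comes to 26.0 kcal/mol above the separated molecules, in electronic energy at M06-2X/6-31G(d)//B3LYP-D3(BJ)/def2-SVP in the gas phase. For the two sides the calculation finds a 0.8 kcal/mol reaction energy between the separate, relaxed molecules of the two sides, in electronic energy at M06-2X/6-31G(d)//B3LYP-D3(BJ)/def2-SVP in the gas phase. In electronic energy in the gas phase, the change from B3LYP-D3(BJ)/def2-SVP to M06-2X/6-31G(d)//B3LYP-D3(BJ)/def2-SVP raises the barrier, counted from the separated molecules, by 7.4 kcal/mol.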